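`[N-:7]=[N+:8]=[O:9].CCO[C:6]1=[CH:5]CCC1`

Look at the alkene in the drawing, class: C6 carries an ethoxy group and belongs to a five-membered ring, and its double-bond partner C5 carries one hydrogen and a methylene of that ring. Facing them is a chain of three atoms, N7, N8 and O9, with a formal minus charge on N7 and a formal plus charge on N8. Here is the whole step: `[N-:7]=[N+:8]=[O:9].CCO[C:6]1=[CH:5]CCC1>>CCO[C@@:6]12CCC[C@@H:5]1[N:7]=[N:8][O:9]2`. The step drawn here, read from left to right, is a 1,3-dipolar cycloaddition of nitrous oxide to an alkene.

Which bonds must change? Two bonds form, N7-C5 and O9-C6, and a new ring of five atoms closes. C6-C5 drops to a single bond, and O9-N8 drops to a single bond as well.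

What would you expect from these structures alone? The forecaster judged this chain to be a reluctant partner. It reasoned that bending the chain out of line would cost distortion energy, and it expected that cost to dominate. The forecaster argued that the ethoxy group should polarize the double bond, with C5 as the nucleophilic end and C6 as the electrophilic end. That polarization should suit the two ends of the chain and should pull the barrier down only somewhat. On the reaction energy, the forecaster reasoned that two sigma bonds replacing two pi bonds should make the step clearly downhill. It expected the weak nitrogen-oxygen single bond and the lost conjugation at the ethoxy group to take some of that back.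

How high is the climb, then? Before any number, unless the sentence names something else, read every energy as electronic energy at ωB97M-V/def2-TZVP on geometries from B3LYP-D3(BJ)/def2-SVP in the gas phase and every barrier as measured from the separated molecules. The climb to the saddle point comes out as a 25.9 kcal/mol barrier above the separated molecules, in electronic energy at ωB97M-V/def2-TZVP//B3LYP-D3(BJ)/def2-SVP in the gas phase. The blind forecast of 26.0 kcal/mol for the barrier in electronic energy above the separated molecules at ωB97M-V/def2-TZVP//B3LYP-D3(BJ)/def2-SVP in the gas phase lies 0.1 kcal/mol over the calculated value and counts as a hit.

Now change the kind of energy, one term at a time. Zero-point energy is the vibrational energy that a molecule retains even in its lowest vibrational state. With that term you have a 26.6 kcal/mol barrier above the separated molecules, in electronic energy with zero-point energy at ωB97M-V/def2-TZVP//B3LYP-D3(BJ)/def2-SVP in the gas phase. Enthalpy brings a 25.8 kcal/mol barrier above the separated molecules, in enthalpy at ωB97M-V/def2-TZVP//B3LYP-D3(BJ)/def2-SVP in the gas phase. What do you find in free energy? The calculation arrives at a 37.8 kcal/mol barrier above the separated molecules, in free energy (harmonic, 1 atm) at ωB97M-V/def2-TZVP//B3LYP-D3(BJ)/def2-SVP in the gas phase. Treat the low modes after Grimme and the figure is a 37.9 kcal/mol barrier above the separated molecules, in free energy (low modes after Grimme, 1 atm) at ωB97M-V/def2-TZVP//B3LYP-D3(BJ)/def2-SVP in the gas phase. And the standard state? The harmonic treatment gives a 35.9 kcal/mol barrier above the separated molecules, in free energy (harmonic, 1 M) at ωB97M-V/def2-TZVP//B3LYP-D3(BJ)/def2-SVP in the gas phase. The Grimme treatment gives a 36.0 kcal/mol barrier above the separated molecules, in free energy (low modes after Grimme, 1 M) at ωB97M-V/def2-TZVP//B3LYP-D3(BJ)/def2-SVP in the gas phase.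

Up to here, every count has started from the separated molecules. Where else can you start? The complex offers a 25.8 kcal/mol barrier above the complex of the two partners, in electronic energy at ωB97M-V/def2-TZVP//B3LYP-D3(BJ)/def2-SVP in the gas phase. That same starting point offers a 29.9 kcal/mol barrier above the complex of the two partners, in free energy (harmonic, 1 atm) at ωB97M-V/def2-TZVP//B3LYP-D3(BJ)/def2-SVP in the gas phase.

Where does the step lead? The step has a reaction energy that comes to -17.9 kcal/mol between the minima at the two ends of the path, in electronic energy at ωB97M-V/def2-TZVP//B3LYP-D3(BJ)/def2-SVP in the gas phase. The geometry method gives a reaction energy that comes to -10.9 kcal/mol between the minima at the two ends of the path, in electronic energy at B3LYP-D3(BJ)/def2-SVP in the gas phase. The step also has a reaction energy that comes to -17.9 kcal/mol between the separate, relaxed molecules of the two sides, in electronic energy at ωB97M-V/def2-TZVP//B3LYP-D3(BJ)/def2-SVP in the gas phase. The blind forecast of -29.0 kcal/mol for the reaction energy in electronic energy between the separate, relaxed molecules of the two sides at ωB97M-V/def2-TZVP//B3LYP-D3(BJ)/def2-SVP in the gas phase lies 11.1 kcal/mol under the calculated value.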